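Question: in the step `Fc1ccccc1[C@:4]12[CH:9]=[CH:3][C@H:2]([CH:1]=[CH:7]1)[CH2:8][CH2:11]2>>Fc1ccccc1-[c:4]1[cH:9][cH:3][cH:2][cH:1][cH:7]1.[CH2:8]=[CH2:11]`, which bonds change between which labelled atoms, what new ring and what small molecule result, and how high is the barrier?

C4 carries an ortho-fluorophenyl group, and C2 carries a hydrogen atom. The other neighbours of C4 are C9, C7 and the methylene carbon C11; those of C2 are C3, C1 and the methylene carbon C8. Each of C9, C3, C1 and C7 bears one hydrogen atom.

The step drawn here, read from left to right, is a retro-Diels-Alder loss of an alkene from a bicyclooctadiene to an arene.

In the reactant `Fc1ccccc1[C@:4]12[CH:9]=[CH:3][C@H:2]([CH:1]=[CH:7]1)[CH2:8][CH2:11]2`, C4 and C2 are the two bridgeheads, and three bridges of two carbons each link them: the alkene bridge C9-C3, the alkene bridge C1-C7, and the saturated bridge C8-C11. The ring through both alkene bridges holds six atoms: C4, C9, C3, C2, C1 and C7.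

Two bonds break: C4-C11 and C2-C8, the links of the saturated bridge to the two bridgeheads. C8-C11, a single bond in the reactant, rises to a double bond, and its two carbons leave as ethene, `C=C`. C4-C9, C4-C7, C3-C2 and C2-C1, all single bonds in the reactant, gain double-bond character. C9-C3 and C1-C7, drawn double in the reactant, join those four as ring bonds of the arene. Every pair of atoms that gains bond order is already bonded in the reactant, and no new bond joins a pair of atoms that were apart.

The product `Fc1ccccc1-[c:4]1[cH:9][cH:3][cH:2][cH:1][cH:7]1` is a fluorobiphenyl. What is new in it is the benzene ring on those six atoms, where C4 bears the ortho-fluorophenyl group as its one substituent and each of the other five ring carbons bears one hydrogen atom.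

Counted from the reactant at its lowest located minimum; in this class one molecule passes through the saddle point; all at B3LYP-D3(BJ)/def2-SVP, geometries and harmonic frequencies too, as an ideal gas at 298.15 K and 1 atm. A Gibbs free energy of activation adds to the electronic barrier the changes in zero-point energy, thermal enthalpy and, times minus the temperature, entropy. 26.2 kcal/mol in electronic energy, 23.5 kcal/mol in free energy: a correction of -2.7 kcal/mol. The entropy term alone comes to -0.6 kcal/mol: a single molecule keeps its translation and nearly all its rotation on the way to the saddle point. Four in five of 113 counted reactions of the class show a correction from -3.4 kcal/mol to -2.7 kcal/mol, median -3.0 kcal/mol; here it lies at the upper end of that range. Taking 3.0 kcal/mol off the electronic barrier of each of these reactions gave the one in free energy to within 0.4 kcal/mol in at least four cases in five: the margin to keep. Here: 26.2 kcal/mol less 3.0 kcal/mol leaves 23.2 kcal/mol, against 23.5 kcal/mol computed: 0.3 kcal/mol apart, inside the margin. B3LYP-D3(BJ)/def2-SVP puts this step's electronic barrier too low: on the same geometries ωB97M-V/def2-TZVP gives 34.1 kcal/mol.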